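`C/[N+:2]([CH2-:6])=[CH:8]/C.CC(C)[C:4]#[C:9]C`

One spot changes in this series: the group on C4, a carbon of the alkyne. Four groups are tried there: isopropyl, propyl, 3-furyl and 2-furyl. The other alkyne carbon, C9, carries a methyl group in all four, and the second reactant stays the same throughout. The isopropyl case as drawn is `C/[N+:2]([CH2-:6])=[CH:8]/C.CC(C)[C:4]#[C:9]C>>CC(C)[C:4]1=[C:9](C)[CH2:6][N:2](C)[C@@H:8]1C`.

Take the second reactant first, `C/[N+:2]([CH2-:6])=[CH:8]/C`. N2 carries a methyl group and stands between two carbons. C6 is a methylene end with the formal negative charge. C8 carries a methyl group and a hydrogen, and it is double-bonded to the positively charged N2. The alkyne brings C4 and C9 to this unit, and two bonds form: C8-C4 and C6-C9. The double bond C8-N2 drops to a single bond, and the triple bond C4-C9 ends up as a double bond. The result is `C[C:9]1=[C:4](C(C)C)[C@@H:8](C)[N:2](C)[CH2:6]1`, whose ring holds N2, C6, C9, C4 and C8. At the transition state of every member, the reacting atoms form a ring of five atoms.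

Now the drawn differences. The group that varies sits directly on C4, the carbon that meets C8, and it stands one bond from C9, the carbon that meets C6. Every change therefore lies right beside the reacting atoms. The four alkynes fall into two kinds. The isopropyl and propyl members carry open carbon chains, `C[C:9]#[C:4]C(C)C` and `C[C:9]#[C:4]CCC`. In the isopropyl group, the carbon on C4 holds two methyl groups; in the propyl group, that carbon is a methylene leading on down the chain. The two furyl members carry a five-membered ring with one oxygen, joined to C4 through a ring carbon, `C[C:9]#[C:4]c1ccoc1` and `C[C:9]#[C:4]c1ccco1`. They differ in the place of the join. In the 2-furyl group the ring carbon on C4 is bonded directly to the ring oxygen, and in the 3-furyl group one ring carbon stands between the two.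

That leaves some plain questions. How high is the barrier with each group? Does a furyl ring on C4 give a different barrier from an open chain? Does the place of the ring oxygen count? And what else changes from member to member: the reaction energy, the state of the new bonds, a distance, a charge?

For all that comes now, unless the sentence names something else, read every energy as electronic energy at ωB97M-V/def2-TZVP on geometries from B3LYP-D3(BJ)/def2-SVP in the gas phase and every barrier as measured from the separated molecules. The four barriers come out, In rising order of the barrier in electronic energy above the separated molecules at ωB97M-V/def2-TZVP//B3LYP-D3(BJ)/def2-SVP in the gas phase: the 2-furyl member, 1.4 kcal/mol; the 3-furyl member, 4.1 kcal/mol, and the isopropyl member, 4.4 kcal/mol, and the propyl member, 4.7 kcal/mol, about the same. The series spans a range of 3.3 kcal/mol between the lowest and the highest value of the barrier in electronic energy above the separated molecules at ωB97M-V/def2-TZVP//B3LYP-D3(BJ)/def2-SVP in the gas phase in the series.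

Which other quantity can be set beside that order? Start with the overall energy change from the separated reactants to the finished ring. For the four members the calculation has, in rising order of the reaction energy in electronic energy between the separate, relaxed molecules of the two sides at ωB97M-V/def2-TZVP//B3LYP-D3(BJ)/def2-SVP in the gas phase: the 2-furyl member, -85.1 kcal/mol; the 3-furyl member, -83.9 kcal/mol, and the propyl member, -83.2 kcal/mol, about the same; the isopropyl member, -80.8 kcal/mol.

Next comes the transition state itself. How far have the reacting atoms travelled at that point? On the terms used from here on, by bond order is meant the Wiberg bond order in the IAO basis, by charge the IAO charge, at B3LYP-D3(BJ)/def2-SVP. In the calculation, the transition state is early in all four members.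

How far has each new bond come? C8-C4 has made 21% of its change in bond order at the transition state of the isopropyl member, and C6-C9 has made 22% of its change in bond order. Put side by side, at the transition state of the isopropyl member, C6-C9 and C8-C4 are about equally far along. The open chain of the propyl member gets the same two questions. C8-C4 has made 21% of its change in bond order at the transition state of the propyl member, and C6-C9 has made 22% of its change in bond order. Here too, C6-C9 and C8-C4 are about equally far along at the transition state of the propyl member. Now the rings. C8-C4 has made 18% of its change in bond order at the transition state of the 3-furyl member, and C6-C9 has made 26% of its change in bond order. With the ring oxygen next to the join, C8-C4 has made 17% of its change in bond order at the transition state of the 2-furyl member, and C6-C9 has made 24% of its change in bond order.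

What does a ruler say about one of these bonds? The distance to look at is the gap between C6 and C9, the new bond at the carbon that keeps its methyl group. In the optimised structures, in rising order of the length of C6-C9 at the transition state: the 3-furyl member, 2.36 Å, and the 2-furyl member, 2.39 Å, about the same; the isopropyl member, 2.47 Å, and the propyl member, 2.47 Å, about the same.

Then the charges on the reacting carbons, where the members are compared with one another. What does C9 carry at the transition state? The calculation finds, in rising order of the charge on C9 at the transition state: the propyl member, -0.10 e, and the isopropyl member, -0.09 e, about the same; the 3-furyl member, -0.06 e, and the 2-furyl member, -0.04 e, about the same.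

And C4, the carbon that holds the varied group? The open chains give a charge of -0.11 e on C4 at the transition state of the isopropyl member, beside a charge of -0.11 e on C4 at the transition state of the propyl member. The rings give a charge of -0.12 e on C4 at the transition state of the 3-furyl member, beside a charge of -0.14 e on C4 at the transition state of the 2-furyl member.

C8 is the carbon that meets C4, so its charge is the next to read. For the open chains there is a charge of -0.13 e on C8 at the transition state of the isopropyl member, beside a charge of -0.12 e on C8 at the transition state of the propyl member. For the rings there is a charge of -0.10 e on C8 at the transition state of the 3-furyl member, beside a charge of -0.10 e on C8 at the transition state of the 2-furyl member.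

What of C6, the methylene end, at the far side of the forming ring from the varied group? The two members with the ring oxygen placed differently have a charge of -0.32 e on C6 at the transition state of the 3-furyl member, beside a charge of -0.32 e on C6 at the transition state of the 2-furyl member. The open chains have a charge of -0.32 e on C6 at the transition state of the isopropyl member, beside a charge of -0.32 e on C6 at the transition state of the propyl member.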